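How high is the barrier for `C[C:7](C)([OH:4])[C@@:1](C)(O)[C:9](N)=O>>C[C:7](C)=[C:1](C)O.N[C:9](=O)[OH:4]`, and how far does that number differ from one level of theory to another?

Take the bonds one by one. C9-O4 forms, C1-C9 breaks, C7-O4 breaks, and C1-C7 rises to a double bond. Now read the reactant. C7 carries two methyl groups and the hydroxyl oxygen O4. Its neighbour C1 carries a methyl group, a second hydroxyl group and C9, the carbon of the amide group. So O4 has to leave C7 and end up on C9, while C9 parts from C1 with its amino group and its carbonyl oxygen. One fragment is `C[C:7](C)=[C:1](C)O`; the other is `N[C:9](=O)[OH:4]`, which holds O4 on C9. At the saddle point the reacting atoms form a ring of four atoms: C1, C7, O4 and C9.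

That saddle point and the minima on both sides were optimised at B3LYP-D3(BJ)/def2-SVP in the gas phase. Three questions are open now. How high does the saddle point stand over the reactant end of the path? What separates the two ends of the path? And what do other levels give on these same geometries?

Unless something else is named, an energy here is an electronic energy at B3LYP-D3(BJ)/def2-SVP in the gas phase, and a barrier is counted from the minimum at the reactant end of the path. The geometry's own level gives this step a 68.8 kcal/mol barrier in electronic energy above the minimum at the reactant end of the path at B3LYP-D3(BJ)/def2-SVP in the gas phase. For the two ends, the calculation has a reaction energy in electronic energy between the minima at the two ends of the path at B3LYP-D3(BJ)/def2-SVP in the gas phase that comes to 3.9 kcal/mol.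

As a single point on those geometries, with the dispersion term left out, the step comes with a 68.6 kcal/mol barrier in electronic energy above the minimum at the reactant end of the path at B3LYP/def2-SVP//B3LYP-D3(BJ)/def2-SVP in the gas phase. Its two ends show a reaction energy in electronic energy between the minima at the two ends of the path at B3LYP/def2-SVP//B3LYP-D3(BJ)/def2-SVP in the gas phase that comes to 0.8 kcal/mol. What does the dispersion term do to the barrier? At B3LYP-D3(BJ)/def2-SVP, in electronic energy, the D3(BJ) dispersion term moves the barrier, counted from the minimum at the reactant end of the path, by 0.2 kcal/mol, which counts as about the same.

A second single point on the same geometries gives the step a 74.4 kcal/mol barrier in electronic energy above the minimum at the reactant end of the path at M06-2X/def2-TZVP//B3LYP-D3(BJ)/def2-SVP in the gas phase. For its two ends the calculation gives a reaction energy in electronic energy between the minima at the two ends of the path at M06-2X/def2-TZVP//B3LYP-D3(BJ)/def2-SVP in the gas phase that comes to 6.2 kcal/mol. How far apart do the two levels stand for this saddle point? Set against B3LYP-D3(BJ)/def2-SVP, M06-2X/def2-TZVP//B3LYP-D3(BJ)/def2-SVP raises the barrier, counted from the minimum at the reactant end of the path, by 5.6 kcal/mol, both in electronic energy in the gas phase.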